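How high is the barrier for this step, and how close can someone come to it from the structures alone?

Let us begin with what the forecaster could see, and what not. It had the drawn structures, the list of bonds that change, the level and the medium. It had no energy, no length and no charge from the calculation. Here is the step it was shown: `C[c:8]1[n:2][n:4][n:7](-c2ccccc2C(F)(F)F)[n:1]1>>C[C:8]#[N+:1][N-:7]c1ccccc1C(F)(F)F.[N:2]#[N:4]`. The step drawn here, read from left to right, is a loss of dinitrogen from a 2,5-disubstituted tetrazole to a nitrile imine.

Read the drawing with me, slowly. The reactant has a five-membered ring. Going round it, C8 is bonded to N2, N2 to N4, N4 to N7, N7 to N1, and N1 back to C8. The methyl group sits on C8. N7 bears a phenyl ring, and that ring carries a trifluoromethyl group in the ortho position. Two ring bonds break, C8-N2 and N7-N4. N2 and N4 leave as dinitrogen, and the remaining chain runs from C8 through N1 to N7. In the product as drawn, C8 and N1 share a triple bond, N1 bears the formal positive charge and N7 the formal negative one.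

Now follow the forecaster's thinking. The forecaster reasoned that breaking up this ring to release dinitrogen would be a demanding thermal process that needed strong heating. It expected a barrier in keeping with that. The forecaster pictured the transition state near the middle of the path. The forecaster argued that the carbon-nitrogen bond was the weaker and longer of the two at the start, but was mistaken about its strength: the nitrogen-nitrogen bond is the weaker one. On the forecaster's premise, C8-N2 should stretch more at the transition state than N7-N4. It guessed a length for each of the two.

With those thoughts in hand, let us go to the calculation, one item at a time. The saddle point of this step has a single imaginary frequency of 447i cm-1. Take the carbon-nitrogen bond of the ring. The optimised reactant has C8-N2 measuring 1.36 Å at the reactant end of the path, and the saddle point has C8-N2 measuring 1.76 Å at the transition state. The forecast of 2.15 Å for C8-N2 is 0.39 Å longer than the calculated value.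

Turn to the nitrogen-nitrogen bond of the ring. The same two points on the path have N7-N4 measuring 1.34 Å at the reactant end of the path and N7-N4 measuring 2.19 Å at the transition state. The forecast of 1.95 Å for N7-N4 is 0.24 Å shorter than the calculated value. The guess that C8-N2 would be the more stretched of the two at the transition state does not hold.

Lengths are one view of the saddle point, and the motion across it is another. C8-N2 makes up 88% of the stretching of the two breaking bonds in the imaginary mode, and N7-N4 makes up 12% of the stretching of the two breaking bonds in the imaginary mode.

A third view comes from the electrons, and for that we need a convention. Charges are IAO charges and bond orders are Wiberg bond orders in the IAO basis, at B3LYP-D3(BJ)/def2-SVP. Look at the nitrogen that bears the aryl ring. The reactant has a charge of 0.14 e on N7 at the reactant end of the path, and the saddle point has a charge of -0.19 e on N7 at the transition state. Now the bonds at the saddle point. The two that break stand as C8-N2 with a bond order of 0.55 and N7-N4 with a bond order of 0.30. Beside them stand C8-N1 with a bond order of 1.91 and N4-N2 with a bond order of 2.52.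

How far along the path is that point? C8-N2 stands at 59% of its change in bond order, and N7-N4 stands at 76% of its change in bond order. On average the two breaking bonds stand at 68% of their change in bond order. The blind forecast that the transition state would be central does not hold: this is a late transition state. Along the path the bonds change in one stage.

That leaves the energies, and we should fix the convention for them too. Energies are given in free energy (harmonic, 1 M) at ωB97M-V/def2-TZVP//B3LYP-D3(BJ)/def2-SVP in the gas phase, unless something else is named, and a barrier is counted from the minimum at the reactant end of the path. Between the two ends of the path stands a 7.7 kcal/mol reaction energy in free energy (harmonic, 1 M) between the minima at the two ends of the path at ωB97M-V/def2-TZVP//B3LYP-D3(BJ)/def2-SVP in the gas phase.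

The surroundings come next. Going from the gas phase to the SMD (solvation model based on density) continuum model of toluene at B3LYP-D3(BJ)/def2-SVP, in electronic energy, raises the barrier, counted from the minimum at the reactant end of the path, by 2.2 kcal/mol. Likewise, going from the gas phase to the SMD (solvation model based on density) continuum model of acetonitrile at B3LYP-D3(BJ)/def2-SVP, in electronic energy, raises the barrier, counted from the minimum at the reactant end of the path, by 3.5 kcal/mol.

Finally, the barrier itself, which was your question. On the geometries optimised at B3LYP-D3(BJ)/def2-SVP, the saddle point's and those of the minima on both sides, the barrier in free energy (harmonic, 1 M) above the minimum at the reactant end of the path in the gas phase comes to 30.7 kcal/mol at B3LYP-D3(BJ)/def2-SVP, 30.8 kcal/mol at B3LYP/6-31G(d), 30.6 kcal/mol at B3LYP-D3(BJ)/6-31G(d), 36.9 kcal/mol at M06-2X/6-311+G(d,p) and 39.4 kcal/mol at ωB97M-V/def2-TZVP. The blind forecast of 39.0 kcal/mol for the barrier in free energy (harmonic, 1 M) above the minimum at the reactant end of the path at ωB97M-V/def2-TZVP//B3LYP-D3(BJ)/def2-SVP in the gas phase lies 0.4 kcal/mol under the calculated value and counts as a hit.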